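Which bonds change between the labelled atoms in the step `CC(=O)[N-:2][N+:6](C)=[CH2:1].N#Cc1cccc([C:8]#[CH:3])c1>>CC(=O)[N:2]1[N:6](C)[CH2:1][CH:3]=[C:8]1c1cccc(C#N)c1`, and what barrier belongs to it?

Two bonds have to be made, C1-C3 and N2-C8; none is broken outright, but C1-N6 drops to a single bond, and C3-C8, a triple bond in the alkyne, is a double bond in the product. As drawn, from left to right, this step is a 1,3-dipolar cycloaddition of an azomethine imine to an alkyne.

The azomethine imine `CC(=O)[N-:2][N+:6](C)=[CH2:1]` is an open chain of three reacting atoms, C1, N6 and N2. C1 is a methylene end with two hydrogens, joined by a double bond to N6. N6 carries the formal positive charge and a methyl group. N2 carries the formal negative charge and an acetyl group, attached through its carbonyl carbon. The alkyne `N#Cc1cccc([C:8]#[CH:3])c1` is terminal: C3 bears one hydrogen, and C8 bears a benzene ring on which a cyano group stands meta to C8.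

In the product `CC(=O)[N:2]1[N:6](C)[CH2:1][CH:3]=[C:8]1c1cccc(C#N)c1` a new five-membered ring closes through N2, N6, C1, C3 and C8, and the formal charges are gone. C8 now carries N2 as well as the aryl ring, C1 is a ring methylene between N6 and C3, and N2 bears the acetyl group, N6 and C8.

The geometries come from B3LYP-D3(BJ)/def2-SVP; the barriers, electronic energies in the gas phase, count from the separated molecules. 5.4 kcal/mol at B3LYP-D3(BJ)/def2-SVP, 8.8 kcal/mol at B3LYP-D3(BJ)/def2-TZVP: this step's barrier moves by +3.4 kcal/mol between the two. Computed alike, 392 steps of its class show a median move of +4.2 kcal/mol; the middle eight tenths reach from +3.2 kcal/mol to +5.2 kcal/mol: this step lies inside that span. On a next step computed alike the B3LYP-D3(BJ)/def2-SVP barrier and the class's median together estimate the barrier that B3LYP-D3(BJ)/def2-TZVP would give, allowance 1.0 kcal/mol: no fewer than eight of ten counted steps lay within the allowance. With no median added, this step's two barriers, 5.4 kcal/mol and 8.8 kcal/mol, are 3.4 kcal/mol apart; with the median added the sum reads 9.6 kcal/mol and misses by 0.8 kcal/mol: within the allowance. This step is itself among the 392 steps counted.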